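`C/[N:7]=[C:1](C)/[CH:3]=[C:8](/C)[O:9][C:6](=O)c1ccoc1>>C[N:7](/[C:1](C)=[CH:3]\[C:8](C)=[O:9])[C:6](=O)c1ccoc1`

`C/[N:7]=[C:1](C)/[CH:3]=[C:8](/C)[O:9][C:6](=O)C1CC1>>C[N:7](/[C:1](C)=[CH:3]\[C:8](C)=[O:9])[C:6](=O)C1CC1`

The pair shown is made of two reactions of a single class: from left to right as drawn, a 1,5-shift of an acyl group from oxygen to nitrogen each time.

Notes to self: in the 3-furyl member and the cyclopropyl member alike, the same labelled atoms take part: the chain N7, C1, C3, C8, O9, with a methyl group on each of N7, C1 and C8, plus the acyl carbon C6 with its carbonyl oxygen. Left-hand side, each time: one open-chain molecule, an enol ester. N7 is an imine nitrogen, double-bonded to C1; C3 and C8 share a double bond; O9 links C8 to C6. Right-hand side, each time: one open-chain molecule again, an isomer of the left-hand side. N7 is now an amide nitrogen, bonded to C1, its methyl group and C6, and O9 is a ketone oxygen on C8. New on the right: N7-C6 forms. Gone: O9-C6 breaks. In the drawing, C1-C3 rises to a double bond, C8-O9 rises to a double bond, N7-C1 drops to a single bond and C3-C8 drops to a single bond.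

The one group that changes between the two reactions is the substituent on C6: 3-furyl in the 3-furyl member, cyclopropyl in the cyclopropyl member. On both sides of each reaction it sits directly on C6, an atom whose bonds change. The 3-furyl group is a five-membered ring with one oxygen atom, attached through a ring carbon; the cyclopropyl group is a three-membered carbon ring.

The four reaction energies are electronic energies, computed at B3LYP-D3(BJ)/def2-SVP; reactants and products keep their gas-phase structures, and the solvent model is applied to these in a single-point calculation; a difference of 1.0 kcal/mol or less is too close to call; above that, the lower reaction energy is the more negative or less positive one; either member's reaction energy is a difference between the reactant and the product, each at its lowest located minimum: right-hand side less left-hand side.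

In the gas phase, -10.4 kcal/mol is computed as the reaction energy of the 3-furyl member, -12.0 kcal/mol as that of the cyclopropyl member; the two differ by 1.6 kcal/mol, with the cyclopropyl member the lower.

Taken in a conductor-like polarizable continuum model of acetonitrile, the reaction energy is -11.6 kcal/mol in the 3-furyl member's case and -14.2 kcal/mol in the cyclopropyl member's; the cyclopropyl member's reaction energy is the lower of the two, by 2.6 kcal/mol.

The difference, the cyclopropyl member's reaction energy less the 3-furyl member's, is itself a reaction energy: that of a formal exchange, the cyclopropyl member's reaction run forwards and the 3-furyl member's run backwards.

On going from the gas phase to the conductor-like model of acetonitrile the reaction energy of the 3-furyl member shifts by -1.2 kcal/mol, the one of the cyclopropyl member by -2.2 kcal/mol; the difference was -1.6 kcal/mol and becomes -2.6 kcal/mol: a change of 1.0 kcal/mol.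

For this class the count runs over 168 pairs, which draw on 147 reactions: this change of medium shifts a reaction energy by 2.0 kcal/mol and the difference within a pair by 1.1 kcal/mol, median sizes; in eight pairs out of ten the difference changes by at most 2.2 kcal/mol; of 107 pairs with a lower member in the gas phase, that member is still the lower in the conductor-like model of acetonitrile in 82, the other one in 2, and the call is too close in 23; this pair was itself counted.

Given a further pair from this class, take the difference in the conductor-like model of acetonitrile to be its value in the gas phase: within 2.2 kcal/mol of that value eight times out of ten; the lower member stays the lower in 82 of 107 pairs that can be ranked; the 1.1 kcal/mol of a difference compares with 2.0 kcal/mol for a reaction energy on its own: larger, though not double; whether the continuum model is right in itself, these counts do not say.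

This pair's own difference changes by 1.0 kcal/mol between the two settings, within the rule's 2.2 kcal/mol; and the cyclopropyl member keeps the lower reaction energy from the gas phase to the conductor-like model of acetonitrile.

How often such an estimate holds was counted on some computed cases of the class; for further cases it may hold less often.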